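As drawn in `c1ccc([N-:2][N+:8]#[CH:4])cc1.CC(=O)O[CH:1]=[CH2:9]>>CC(=O)O[C@H:1]1[N:2](c2ccccc2)[N:8]=[CH:4][CH2:9]1`, a phenyl group sits on N2, which carries the formal negative charge; N2 is bonded to N8, which carries the formal positive charge, and N8 is joined by a triple bond to C4, a carbon that holds one hydrogen and nothing else. The second molecule, `CC(=O)O[CH:1]=[CH2:9]`, has the oxygen of an acetate group on C1, with one hydrogen beside it; C1 is joined by a double bond to C9, a methylene end with two hydrogens and no other group.

The step drawn here, read from left to right, is a 1,3-dipolar cycloaddition of a nitrile imine to an alkene.

In the drawn product, `CC(=O)O[C@H:1]1[N:2](c2ccccc2)[N:8]=[CH:4][CH2:9]1`, C4 is bonded to C9 and N2 to C1, so two bonds form and a five-membered ring closes through C1, N2, N8, C4 and C9. Each new bond runs from one end of the three-atom chain of N2, N8 and C4 to one end of the C9-C1 unit: C4 takes the methylene end, and N2 takes the carbon that holds the oxygen. C9-C1 drops to a single bond. C4-N8 is drawn triple in the reactant and double in the ring. The phenyl group stays on N2, the acetate oxygen stays on C1, and C1 now has four different neighbours, which makes it a stereocentre. The formal charges on N2 and N8 are gone from the drawing.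

The drawing alone leaves open the position of the transition state, its height and the sequence of the two new bonds. For the energies, here the level is B3LYP-D3(BJ)/def2-SVP in the gas phase, energies are told in electronic energy and a barrier is measured from the complex of the two partners, save where something else is named. For the bonds, the bond orders are of Wiberg's kind, in the IAO basis and the charges are IAO charges.

Where on the path does the transition state lie? The transition state is reached at 23% of the stretch of the path in which the bonds change. As for its character, judged by how far the bond changes have come at the transition state, 21% on average (under 40% early, over 60% late), the transition state is early; the per cent of the stretch says where it lies on the way, which is another measure. How high does that saddle point stand? The calculation gives a 6.9 kcal/mol barrier above the complex of the two partners, in electronic energy at B3LYP-D3(BJ)/def2-SVP in the gas phase. Beside it stands a 9.9 kcal/mol barrier above the complex of the two partners, in electronic energy at ωB97M-V/def2-TZVP//B3LYP-D3(BJ)/def2-SVP in the gas phase. The path has a single stage.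

The atoms to follow next are C4 and C9, then N2 and C1. 50% of the way along the stretch of the path in which the bonds change, the electronic energy at B3LYP-D3(BJ)/def2-SVP in the gas phase lies 7.3 kcal/mol below the complex of the two partners; C4-C9 measures 1.82 Å (bond order 0.76), N2-C1 measures 2.34 Å (0.42). Do the two new bonds change together or one after the other? Along the path N2-C1 lags behind C4-C9. C4-C9 has made half of its change by 36% of the stretch of the path in which the bonds change, and N2-C1 has made half of its change by 60% of that stretch.

C4 with C9 and N2 with C1 are the pairs to read again at the next point. 98% of the way along the stretch of the path in which the bonds change, the electronic energy at B3LYP-D3(BJ)/def2-SVP in the gas phase lies 48.2 kcal/mol below the complex of the two partners; C4-C9 measures 1.51 Å (bond order 1.01), N2-C1 measures 1.60 Å (0.89). At 98% of that stretch the path is not yet at its end: the energy there lies 11.7 kcal/mol above the minimum at the product end of the path. The whole step carries a reaction energy that comes to -59.9 kcal/mol between the minima at the two ends of the path, in electronic energy at B3LYP-D3(BJ)/def2-SVP in the gas phase.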